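Start with the groups on the reacting atoms, and read them off the drawing: `C[c:3]1[n:10][n:9][cH:6][n:5][n:4]1.COC(=O)[C:7](SC)=[CH2:8]>>COC(=O)[C@@:7]1(SC)[C@@H:6]2[N:9]=[N:10][C@@:3](C)([N:4]=[N:5]2)[CH2:8]1`. As drawn, from left to right, this step is a Diels-Alder reaction of an azine with an alkene. What sits on the two carbons of the azine? C3 carries a methyl group, and C6 carries a hydrogen. These carbons belong to a six-membered ring, with N4 and N5 between them on one side and N10 and N9 on the other. And what do you find on the alkene? C7 carries two groups, an ester group attached through its carbonyl carbon and a methylthio group attached through sulfur, while C8 is a methylene end with two hydrogens. You have two separate molecules on the left and one molecule on the right. Which bonds are new? Two bonds form: C3-C8 links the methyl-bearing carbon of the azine to the methylene end, and C6-C7 links the hydrogen-bearing carbon to the carbon with the ester and methylthio groups. Is anything gone? No bond breaks as drawn. The C8-C7 double bond drops to a single bond. In the former azine ring, C3-N4, C3-N10, N5-C6 and N9-C6 each drop to a single bond, while N4-N5 and N10-N9 each rise to a double bond. What does the product look like? It is a bicyclic molecule with C3 and C6 as bridgeheads, linked by three bridges of two atoms each: N4-N5, N10-N9 and C8-C7. The comparison is of electronic energies in the gas phase; reaction energies are differences between the separate, relaxed molecules of the two sides; the two levels differ in how the energy is computed, not in the structures: the geometries are those of B3LYP-D3(BJ)/def2-SVP. At B3LYP-D3(BJ)/def2-SVP this step's reaction energy is -18.7 kcal/mol; at ωB97M-V/def2-TZVP it is -21.8 kcal/mol: the reaction energy shifts by -3.1 kcal/mol. Within the class, over 586 counted steps, shifts run from -5.1 kcal/mol to -2.7 kcal/mol in eight cases of ten, with a median of -3.8 kcal/mol; this step is among those counted and lies inside that span. For a further step in this class, its reaction energy at B3LYP-D3(BJ)/def2-SVP less 3.8 kcal/mol stands for the one at ωB97M-V/def2-TZVP, allowing 1.3 kcal/mol, as far as that span reaches from the median; the margin tells how well the one level can stand in for the other in this class, not how accurate either is. Worked on this step, -18.7 kcal/mol less 3.8 kcal/mol makes -22.5 kcal/mol, against -21.8 kcal/mol at ωB97M-V/def2-TZVP; the difference, 0.7 kcal/mol, is inside the margin.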